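In `CO[C@@H:2]1[CH:3]=[C:1](O[Si](C)(C)C)[C:7]1=O`, C2 carries a methoxy group and one hydrogen, C3 next to it carries one hydrogen, C1 carries a trimethylsilyloxy group, and C7 is a carbonyl carbon with no further substituent. The silicon of the trimethylsilyloxy group bears three methyl groups and is joined to C1 through the oxygen. The molecule contains a single four-membered ring of carbon atoms, and this ring holds one carbon-carbon double bond and one ketone. Within the ring, C2 is bound to C3 and to C7, C3 is doubly bonded to C1, and C1 is bound to C7. The carbonyl carbon C7 thus stands between the carbon bearing the methoxy group and the carbon bearing the trimethylsilyloxy group. C2 is the one saturated ring atom and the one stereogenic centre of the reactant.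

The ring opens at a single place: C7-C2 breaks. In the same step, C7-C1 rises to a double bond, C3-C2 rises to a double bond, and C1-C3 drops to a single bond. Reactant and product are isomers, and no hydrogen changes its carbon. The product is the open-chain ketene `CO/[CH:2]=[CH:3]/[C:1](O[Si](C)(C)C)=[C:7]=O`, which has no ring. C7 keeps its oxygen and is the central carbon of the ketene unit, doubly bonded to that oxygen and to C1. The trimethylsilyloxy group stays on C1, which is the substituted end of the ketene unit. The methoxy group stays on C2, which is the terminal carbon of the chain's carbon-carbon double bond and keeps its hydrogen. C3 keeps its hydrogen and links that double bond to C1. The double bond between C2 and C3 is drawn in the (E) form.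

This reaction's class has a card, which rests on 35 reactions of our own computing; each is, as drawn, an electrocyclic ring opening of a cyclobutenone to a vinylketene, and has a path that joins its two ends; all of them are computed here along the path that forms the new stereogenic double bond in the (E) form, have a group bound through O, N, S or Se as their varied group, and have 12 to 16 non-hydrogen atoms in all. A barrier counts from the minimum at the reactant end of the path; all energies are electronic, at ωB97M-V/def2-TZVP//B3LYP-D3(BJ)/def2-SVP in the gas phase. On the card the middle eight tenths of the barriers run from 22.3 kcal/mol to 35.6 kcal/mol, around a median of 28.8 kcal/mol. The card's test on itself: each member is left out in turn and given the median of the others; the mean absolute error is 4.4 kcal/mol, and 31% of the estimates lie within two kcal/mol. For this reaction the estimate, the median of the other members, is 28.7 kcal/mol. The calculation gives a barrier of 31.2 kcal/mol. Against the card's middle eight tenths this barrier lies inside the span. At 2.5 kcal/mol too low, the estimate's miss is smaller than the card's mean error of 4.4 kcal/mol. At the saddle point, C7-C2: between 2.11 Å and 2.20 Å in eight of ten of the card's reactions, 2.15 Å by the card's estimate, 2.20 Å in the calculation. Judged by how far the bond changes have come, the transition state is late.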